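We begin at the reactant end of the path, with the whole step written out on the board: `FC[C:5](CF)=[O+:4][O-:9]>>FC[C:5]1(CF)[O:9][O:4]1`. As drawn, from left to right, this step is a closure of a carbonyl oxide to a dioxirane. Let us read the left-hand side atom by atom. C5 carries two fluoromethyl groups, identical as drawn, and a double bond to O4. O4 bears the formal positive charge and is also bonded to O9. O9 bears the formal negative charge and has O4 as its one neighbour. So on the left C5 has three neighbours, O4 has two and O9 has one, and the three atoms form an open chain.

Now the right-hand side. The structure there holds a three-membered ring of one carbon and two oxygens, and it bears no formal charges. C5 has four neighbours on this side: the two fluoromethyl groups, O4 and O9. Comparing the drawings, C5-O9 forms and closes the ring, and C5-O4 drops to a single bond. The oxygen-oxygen bond is drawn single on both sides, and the fluoromethyl groups are drawn alike on both sides.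

The drawings give us the connections; for energies and bond orders we turn to the calculation. What follows is electronic energy at B3LYP-D3(BJ)/def2-SVP in the gas phase wherever nothing else is named, with each barrier counted from the minimum at the reactant end of the path. By bond order is meant the Wiberg bond order in the IAO basis, by charge the IAO charge. C5 and O9 are the atoms we keep our eyes on.

Where does the transition state lie? The transition state comes at 5% of the stretch of the path in which the bonds change. How high does it stand? The climb comes out as a barrier of 21.5 kcal/mol in electronic energy above the minimum at the reactant end of the path at B3LYP-D3(BJ)/def2-SVP in the gas phase. Beside it we write a barrier of 19.0 kcal/mol in electronic energy above the minimum at the reactant end of the path at ωB97M-V/def2-TZVP//B3LYP-D3(BJ)/def2-SVP in the gas phase.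

What does C5-O9 look like at that place? At 5% of the stretch of the path in which the bonds change the electronic energy at B3LYP-D3(BJ)/def2-SVP in the gas phase is 21.5 kcal/mol above the minimum at the reactant end of the path, with C5-O9 at 1.99 Å (bond order 0.37). Is this transition state early or late? Judged by how far the bond change has come at the transition state, 9% (under 40% early, over 60% late), the transition state is early; the per cent of the stretch says where it lies on the way, which is another measure. The path runs in one stage.

Where along the stretch does C5-O9 reach the middle of its change? C5-O9 is half changed at 41% of the stretch of the path in which the bonds change. We stay with C5-O9 at a second point: at 76% of the stretch of the path in which the bonds change the electronic energy at B3LYP-D3(BJ)/def2-SVP in the gas phase is 0.5 kcal/mol above the minimum at the reactant end of the path, with C5-O9 at 1.58 Å (bond order 0.83). The point at 76% of that stretch is not the path's end: its energy stands 22.6 kcal/mol above the minimum at the product end of the path. The calculation gives a reaction energy of -22.1 kcal/mol in electronic energy between the minima at the two ends of the path at B3LYP-D3(BJ)/def2-SVP in the gas phase.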